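The bonds to be made and broken are read from the labelled reaction `C1COC(/[CH:3]=[CH:6]/[CH2:5][O:2][C:1]#[N:4])O1>>C1COC([C@@H:3]([N:4]=[C:1]=[O:2])[CH:6]=[CH2:5])O1`: N4-C3 forms and O2-C5 breaks. As drawn, from left to right, this step is a [3,3]-sigmatropic rearrangement of an allylic cyanate or thiocyanate to an isocyanate or isothiocyanate. The reactant is an allylic cyanate: the methylene carbon C5 is bonded to O2, O2 to C1, and C1 carries N4 by a triple bond. C5 is also bonded to C6, and a trans double bond joins C6 to C3, each of these two carbons bearing one hydrogen. The remaining substituent on C3 is a saturated five-membered ring of three carbons and two oxygens, attached through the ring carbon that stands between the two oxygens. The product is an allylic isocyanate. In it, C1-O2 rises to a double bond and N4-C1 drops to a double bond, giving a chain of N4, C1 and O2 in which O2 is terminal. C6-C3 drops to a single bond and C5-C6 rises to a double bond, which makes C5 the methylene end of a vinyl group. C3 now bears four different partners: N4, C6, the ring carbon and a hydrogen. It is a stereocentre, drawn with one defined configuration. The two levels differ in how the energy is computed, not in the structures: the geometries are those of B3LYP-D3(BJ)/def2-SVP; each reaction energy is taken between the reactant and the product, each at its lowest located minimum; electronic energies in the gas phase are used throughout. At B3LYP-D3(BJ)/def2-SVP this step's reaction energy is -31.5 kcal/mol; at ωB97M-V/def2-TZVP it is -27.9 kcal/mol, a shift of +3.6 kcal/mol. In this class, with 378 steps counted, the shift has a median of +5.6 kcal/mol, eight of ten from +2.3 kcal/mol to +8.8 kcal/mol; this step, one of those counted, lies inside that span. With a further step of this class in hand, the estimate of the reaction energy at ωB97M-V/def2-TZVP is the value at B3LYP-D3(BJ)/def2-SVP plus 5.6 kcal/mol, with a margin of 3.3 kcal/mol, that span's farthest reach from its median; that margin is on the change of level alone. Applied to this step, the rule turns -31.5 kcal/mol into -25.9 kcal/mol (plus 5.6 kcal/mol); the calculation at ωB97M-V/def2-TZVP has -27.9 kcal/mol; the difference, 2.0 kcal/mol, is inside the margin.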